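I start with what is drawn. The diene is `FC(F)(F)[C:6]([CH:2]=[CH2:3])=[CH2:8]`. The trifluoromethyl group sits on C6, an inner carbon of the diene. C6 carries the methylene end C8 on one side and C2 on the other. C2 carries the other methylene end, C3. The second molecule is `O=C[CH:7]=[CH2:4]`. Its aldehyde group sits on C7, and C4 is a plain methylene end.

Now the bonds. C3-C4 forms. C8-C7 forms. C3-C2 drops to a single bond, C6-C8 drops to a single bond, and C4-C7 drops to a single bond. C2-C6 rises to a double bond. The product is `O=C[C@@H:7]1[CH2:8][C:6](C(F)(F)F)=[CH:2][CH2:3][CH2:4]1`, a ring of six carbons as drawn, with the aldehyde group on C7 next to C8, and the trifluoromethyl group still on C6.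

At the saddle point the reacting atoms form a ring of six atoms. The approach is endo and the diene is s-cis. The saddle point and the minima on both sides were optimised at B3LYP-D3(BJ)/def2-SVP. Every other level is a single point on those structures.

I need a convention for energies, and I fix it now: what follows is electronic energy at B3LYP-D3(BJ)/def2-SVP in the gas phase wherever nothing else is named, with each barrier counted from the separated molecules.

What is open? How does the barrier of this step differ once I change the level? By how much, and in which direction, for each one?

I take the shifts one at a time. In the calculation, going from B3LYP-D3(BJ)/def2-SVP to M06-2X/6-31G(d)//B3LYP-D3(BJ)/def2-SVP, in electronic energy in the gas phase, raises the barrier, counted from the separated molecules, by 2.6 kcal/mol. Next level: going from B3LYP-D3(BJ)/def2-SVP to PBE0-D3(BJ)/def2-TZVP//B3LYP-D3(BJ)/def2-SVP, in electronic energy in the gas phase, raises the barrier, counted from the separated molecules, by 1.8 kcal/mol. Then the third name, with its two basis sets. With the one, going from B3LYP-D3(BJ)/def2-SVP to ωB97X-D/6-311+G(d,p)//B3LYP-D3(BJ)/def2-SVP, in electronic energy in the gas phase, raises the barrier, counted from the separated molecules, by 6.9 kcal/mol. With the other, going from B3LYP-D3(BJ)/def2-SVP to ωB97X-D/def2-TZVP//B3LYP-D3(BJ)/def2-SVP, in electronic energy in the gas phase, raises the barrier, counted from the separated molecules, by 8.2 kcal/mol.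

Those are the differences. How high does the barrier itself stand at each level? I keep the same order, and the computed answer is this: keeping the structures of the saddle point and of the minima on both sides as B3LYP-D3(BJ)/def2-SVP gave them, the barrier in electronic energy above the separated molecules in the gas phase is 8.3 kcal/mol at B3LYP-D3(BJ)/def2-SVP, 10.9 kcal/mol at M06-2X/6-31G(d), 10.1 kcal/mol at PBE0-D3(BJ)/def2-TZVP, 15.2 kcal/mol at ωB97X-D/6-311+G(d,p) and 16.5 kcal/mol at ωB97X-D/def2-TZVP.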